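Start with the ring: at the saddle point of `Fc1ccc([N:2]=[N+:8]=[N-:1])cc1.C[C:9]#[C:6]CO>>C[c:9]1[n:2](-c2ccc(F)cc2)[n:8][n:1][c:6]1CO` the reacting atoms form a ring of five atoms, N2, N8 and N1 from the azide and C9 and C6 from the alkyne. The azide, `[N-:1]=[N+:8]=[N:2]c1ccc(F)cc1`, carries a para-fluorophenyl group on N2, and its chain runs N2, N8, N1, with the formal plus charge on N8 and the formal minus charge on N1. The alkyne, `C[C:9]#[C:6]CO`, has a methyl group on C9 and a hydroxymethyl group on C6, with the triple bond C9-C6 between them. Neither alkyne carbon bears a hydrogen, and the two ends differ, so the drawn pairing matters: C9, the methyl end, meets N2, the aryl end of the azide chain, and C6, the hydroxymethyl end, meets N1. Two bonds form, N2-C9 and N1-C6, and N8 stays bonded to its two nitrogen neighbours alone. No bond breaks and no atom leaves: every atom of both partners ends up in `C[c:9]1[c:6](CO)[n:1][n:8][n:2]1-c1ccc(F)cc1`, a triazole whose five-membered ring runs C9, N2, N8, N1, C6 and back to C9. In that product the methyl group on C9 and the fluorophenyl group on N2 stand on neighbouring ring atoms, and the hydroxymethyl group stands on C6, next to N1. C9-C6, a triple bond in the alkyne, is a ring bond of the triazole, and N2-N8 and N8-N1, both drawn double in the azide, are ring bonds of it as well. The formal charges of the azide are gone in the drawn triazole. The carbon-fluorine bond and the hydroxyl group are drawn the same on both sides. How high is the saddle point of this one step?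

Energies are electronic, at B3LYP-D3(BJ)/def2-SVP; the barrier is counted from the complex of the two partners; each number in a solvent rests on single points at the gas-phase geometries and is set against the gas phase; 0.5 kcal/mol or less counts as about the same. The calculation finds a barrier of 21.6 kcal/mol in the gas phase for this step. Acetonitrile raises the barrier by 0.9 kcal/mol in the conductor-like model and raises it by 0.3 kcal/mol in SMD: the second counts as about the same as in the gas phase. Toluene raises the barrier by 0.5 kcal/mol in the conductor-like model and lowers it by 0.4 kcal/mol in SMD: both count as about the same as in the gas phase. In the conductor-like model the barrier comes out about the same in acetonitrile and in toluene: 0.4 kcal/mol apart. Charges are IAO charges. As drawn, the labelled atoms are the azide chain N2, N8, N1 and the alkyne carbons C9 and C6, and the bonds that change at them are the new bonds N2-C9 and N1-C6 and the existing bonds N2-N8, N8-N1 and C9-C6. At the transition state the labelled atoms bear 0.28 e less charge, signs aside, than at the reactant end of the path. Of every 100 steps computed alike whose labelled atoms bear over 0.10 e less charge, signs aside, at the transition state, acetonitrile in the conductor-like model lowers the barrier in 31, leaves it about the same in 36 and raises it in 33: this step is one of the 33 with the higher barrier; in SMD acetonitrile leaves this step's barrier about the same.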